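The question is how high the barrier of the step `COc1cc(N2C(=O)NCCC[C@H]2C)c2c(ccc[n:7]2)c1.CNC(=O)[CH2:6][Cl:4]>>CNC(=O)[CH2:6][n+:7]1cccc2cc(OC)cc(N3C(=O)NCCC[C@H]3C)c21.[Cl-:4]` stands and how long the bonds N7-C6 and C6-Cl4 are at its transition state. The forecaster could see the structures and the bonds that change, and it could see no calculated number. The substrate carries a methoxy group and a cyclic urea on its carbocyclic ring, and the chloroacetamide carries its chlorine on the methylene carbon C6, next to the amide carbonyl. N7-C6 forms and C6-Cl4 breaks, and the products are a cation with its positive charge on N7 and chloride. Read left to right, the step is a displacement of halide from an alkyl halide by the ring nitrogen of a pyridine-type heteroarene.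

The forecaster reasoned that two neutral molecules become a cation and an anion, and it expected that separation of charge to cost energy. It expected the carbonyl next to C6 to bring the barrier below that of a plain alkyl chloride. The forecaster thought that the amide hydrogen could lean toward the departing chloride. It thought that the urea hydrogen might offer similar support. The cyclic urea beside N7 should obstruct the approach to N7 and should keep the forming bond somewhat long. The forecaster reasoned that the bound partners would lose part of their contacts at the transition state, which would raise the barrier. The forecaster expected C6-Cl4 to be stretched at the transition state. The forecaster judged the support from the carbonyl and the chloride contacts to be set against the obstruction and the cost of separating charge.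

Geometries and energies were computed with OrbMol v2, a neural network potential. Barriers are measured from the complex of the two partners and given as gas-phase electronic energy, where nothing else is named. The height of the step comes out as a barrier of 40.0 kcal/mol. The blind forecast of 26.0 kcal/mol for the barrier proved 14.0 kcal/mol too low. Only one starting conformer was followed.

The geometry comes next, and Wiberg bond orders and charges come from GFN2-xTB. Around C6 the calculation finds an angle N7-C6-Cl4 of 177° at the transition state. The new bond in the product has N7-C6 at 1.48 Å at the product end of the path. The optimised saddle point has a bond order of 0.47 for N7-C6 at the transition state, with N7-C6 at 1.89 Å at the transition state. The forecast of 2.00 Å for N7-C6 proved 0.11 Å too long. On the chlorine side, the reactant has C6-Cl4 at 1.79 Å at the reactant end of the path. The saddle point shows a bond order of 0.38 for C6-Cl4 at the transition state, with C6-Cl4 at 2.41 Å at the transition state. The forecast of 2.35 Å for C6-Cl4 proved 0.06 Å too short. The potential learned to reproduce ωB97M-V/def2-TZVPD energies and forces.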